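As drawn in `C[Si](C)(C)C[C@H:2]1[CH:3]=[CH:8][CH2:5][O:6][C:9]1=O>>C[Si](C)(C)C/[CH:2]=[CH:3]/[CH:8]=[CH2:5].O=[C:9]=[O:6]`, C2 carries one hydrogen and a trimethylsilylmethyl group, and its ring neighbours are the alkene carbon C3 and the carbonyl carbon C9. As drawn, from left to right, this step is a retro-hetero-Diels-Alder loss of carbon dioxide from a 3,6-dihydro-2-pyranone to a diene. The reactant `C[Si](C)(C)C[C@H:2]1[CH:3]=[CH:8][CH2:5][O:6][C:9]1=O` is a cyclic ester with a six-membered ring that holds one oxygen atom. C2 is a stereocentre, C3 and C8 share the ring's double bond, C5 is a methylene carbon bonded to the ring oxygen O6, and C9 links O6 to C2 and bears the carbonyl oxygen outside the ring. Two bonds break, C2-C9 and C5-O6, and no bond forms between atoms that were apart in the reactant. C9 leaves with both of its oxygen atoms as carbon dioxide, `O=[C:9]=[O:6]`, in which O6-C9 rises to a double bond. The other product, `[CH2:5]=[CH:8]/[CH:3]=[CH:2]/C[Si](C)(C)C`, is the open diene with the chain C2, C3, C8, C5. In it, C2-C3 rises to a double bond, C8-C5 rises to a double bond, and C3-C8 drops to a single bond. C5 is now a terminal methylene carbon. C2 is no longer a stereocentre, and its double bond to C3 is drawn trans. The geometries come from B3LYP-D3(BJ)/def2-SVP and stay the same at both levels; all energies are electronic energies in the gas phase; a reaction energy is the difference between the separate, relaxed molecules of the two sides. From B3LYP/def2-SVP to B3LYP-D3(BJ)/def2-SVP this step's reaction energy goes from -7.4 kcal/mol to -0.9 kcal/mol, a shift of +6.5 kcal/mol. Within the class, over 492 counted steps, shifts run from +3.6 kcal/mol to +5.9 kcal/mol in eight cases of ten, with a median of +4.3 kcal/mol; this step, one of those counted, lies over that span. Given a further step of the class, the reaction energy at B3LYP-D3(BJ)/def2-SVP is estimated as the one at B3LYP/def2-SVP plus 4.3 kcal/mol, give or take 1.6 kcal/mol, that span's farthest reach from its median; what the margin covers is the shift's spread among the counted steps, not the error of either level. For this step the rule yields -7.4 kcal/mol plus 4.3 kcal/mol, that is -3.1 kcal/mol, where B3LYP-D3(BJ)/def2-SVP gives -0.9 kcal/mol, a gap of 2.2 kcal/mol, outside the margin.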